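`C[Si](C)(C)C[C:1]1=[CH:9][C@H:4](C)[O:8]1>>C[Si](C)(C)C[C:1](/[CH:9]=[CH:4]/C)=[O:8]`

`C[Si](C)(C)[C:1]1=[CH:9][C@@H:4](C)[O:8]1>>C[Si](C)(C)[C:1](/[CH:9]=[CH:4]/C)=[O:8]`

Each of the two reactions drawn here, read from left to right, is a four-electron ring opening of a 2H-oxete.

The (trimethylsilyl)methyl member and the trimethylsilyl member share a four-membered ring of three carbon atoms and one oxygen atom, with one carbon-carbon double bond in it. Going round the ring, C1 is double-bonded to C9, C9 is joined to C4, C4 to O8, and O8 back to C1; C4 carries a methyl group and a hydrogen, and C9 carries a hydrogen. In both members O8-C4 breaks, and the ring opens. O8-C1 rises to a double bond, C9-C4 rises to a double bond, and C1-C9 drops to a single bond. The one group that is changed stands on C1, an atom next to O8, which is an end of the breaking bond; C1 is itself an end of O8-C1 and of C1-C9. In the (trimethylsilyl)methyl member a methylene carbon links C1 to a silicon atom bearing three methyl groups; in the trimethylsilyl member that silicon atom is bonded directly to C1. Each product is an open chain in which C1 is a carbonyl carbon, bonded to O8, to C9 and to the group of its member, and the double bond C9-C4 is drawn trans, with the methyl group on C4.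

A gap is called only where it is larger than 1.0 kcal/mol; each structure is the one optimised in the gas phase, with the solvent model added by a single-point calculation; the zero of both barriers is the reactant at its lowest located minimum; all barriers here are electronic energies from one level, B3LYP-D3(BJ)/def2-SVP.

In the gas phase one finds a barrier of 22.3 kcal/mol for the (trimethylsilyl)methyl member and of 24.7 kcal/mol for the trimethylsilyl member; the gap is 2.4 kcal/mol, and the lower barrier is the (trimethylsilyl)methyl member's.

For the (trimethylsilyl)methyl member the barrier in a conductor-like polarizable continuum model of toluene is 21.6 kcal/mol, for the trimethylsilyl member it is 23.9 kcal/mol, a gap of 2.3 kcal/mol with the (trimethylsilyl)methyl member as the lower.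

With the change of medium the (trimethylsilyl)methyl member's barrier moves by -0.7 kcal/mol and the trimethylsilyl member's by -0.8 kcal/mol; with its sign, as the trimethylsilyl member's barrier less the (trimethylsilyl)methyl member's, the gap reads +2.4 kcal/mol and then +2.3 kcal/mol: a move of 0.1 kcal/mol.

For the 368 pairs counted in this class, which 264 reactions make up, a gap moves by 0.2 kcal/mol in the median where a barrier moves by 1.0 kcal/mol (sizes alone), and by 0.5 kcal/mol or less in eight pairs of ten; among the 296 pairs with a called gap in the gas phase the order is the same in the conductor-like model of toluene for 289, the other way round for none and too close to call for 7; this pair is among those counted.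

If a further pair of this class is in question, the gap in the gas phase carries over to the conductor-like model of toluene as it is, within 0.5 kcal/mol in eight cases of ten; the barriers themselves move at least twice as far: 1.0 kcal/mol in the median against 0.2 kcal/mol; these numbers leave aside how near the continuum model comes to the truth.

Here the gap moves by 0.1 kcal/mol, which is within the allowance of 0.5 kcal/mol; and the order stands: the lower barrier is the (trimethylsilyl)methyl member's in the gas phase and in the conductor-like model of toluene.

How often such an estimate holds was counted on some computed cases of the class; for further cases it may hold less often.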